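As drawn, the diazo compound `COC(=O)[C:8](C#N)=[N+:3]=[N-:5]` carries two groups on its carbon terminus C8, a methyl ester group and a cyano group; C8 is joined to N3, and N3 to the terminal nitrogen N5. The partner, `CO[CH:9]=[CH2:1]`, is an alkene whose carbon C9 bears a methoxy group, while C1 is an unsubstituted methylene end. In the product `COC(=O)[C@@:8]1(C#N)[N:3]=[N:5][C@H:9](OC)[CH2:1]1` two new bonds appear: C8-C1 forms and N5-C9 forms. At the saddle point the reacting atoms make up a ring of five atoms, with the ester carbonyl group turned s-cis to the reacting C8-N3 double bond.

The forecaster reasoned that two acceptor groups on the diazo carbon and a donor group on the alkene should bring the frontier orbitals close. It reasoned that the barrier should therefore be low for an addition of this type. The forecaster thought that the methyl of the methoxy group could brush against the approaching nitrogen end, which it expected to cost something. For the reaction energy, the forecaster argued that trading two pi bonds for two sigma bonds and removing the charge separation of the diazo unit should release energy. It reasoned that a quaternary carbon and the lost conjugation of the ester and cyano groups with the diazo unit would take some of this back.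

A convention is needed at this point: unless something else is named, an energy here is an electronic energy at ωB97M-V/def2-TZVP on geometries from B3LYP-D3(BJ)/def2-SVP in the gas phase, and a barrier is counted from the separated molecules. For this saddle point the calculation yields a barrier in electronic energy above the separated molecules at ωB97M-V/def2-TZVP//B3LYP-D3(BJ)/def2-SVP in the gas phase that comes to 24.3 kcal/mol. On the height of the climb, the blind forecast of 9.0 kcal/mol for the barrier in electronic energy above the separated molecules at ωB97M-V/def2-TZVP//B3LYP-D3(BJ)/def2-SVP in the gas phase came out 15.3 kcal/mol too low. The blind forecast of -30.0 kcal/mol for the reaction energy in electronic energy between the separate, relaxed molecules of the two sides at ωB97M-V/def2-TZVP//B3LYP-D3(BJ)/def2-SVP in the gas phase came out 1.6 kcal/mol too low, which counts as a hit.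

The same saddle point can be quoted in other kinds of energy. Zero-point energy is the vibrational energy that a molecule keeps even in its lowest vibrational state. Including it, going from electronic energy to electronic energy with zero-point energy at B3LYP-D3(BJ)/def2-SVP in the gas phase moves the barrier, counted from the separated molecules, by 0.6 kcal/mol, which counts as about the same. One kind further, going from electronic energy to enthalpy at B3LYP-D3(BJ)/def2-SVP in the gas phase moves the barrier, counted from the separated molecules, by 0.2 kcal/mol, which counts as about the same. With the free energy the quoted figure is a different one: going from electronic energy to free energy (harmonic, 1 atm) at B3LYP-D3(BJ)/def2-SVP in the gas phase raises the barrier, counted from the separated molecules, by 12.6 kcal/mol. Treating the low modes after Grimme leaves a barrier in free energy (low modes after Grimme, 1 atm) above the separated molecules at ωB97M-V/def2-TZVP//B3LYP-D3(BJ)/def2-SVP in the gas phase that comes to 37.9 kcal/mol. Changing the standard state as well leads to a barrier in free energy (low modes after Grimme, 1 M) above the separated molecules at ωB97M-V/def2-TZVP//B3LYP-D3(BJ)/def2-SVP in the gas phase that comes to 36.0 kcal/mol.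

Next comes the level of theory on unchanged geometries: with the saddle point and the minima on both sides kept as optimised at B3LYP-D3(BJ)/def2-SVP, the barrier in electronic energy above the separated molecules in the gas phase comes to 19.5 kcal/mol at B3LYP-D3(BJ)/def2-SVP, 26.7 kcal/mol at M06-2X/def2-TZVP, 26.6 kcal/mol at ωB97X-D/def2-TZVP and 24.3 kcal/mol at ωB97M-V/def2-TZVP. Against the geometry's own level, going from B3LYP-D3(BJ)/def2-SVP to M06-2X/def2-TZVP//B3LYP-D3(BJ)/def2-SVP, in electronic energy in the gas phase, raises the barrier, counted from the separated molecules, by 7.2 kcal/mol. Likewise, going from B3LYP-D3(BJ)/def2-SVP to ωB97X-D/def2-TZVP//B3LYP-D3(BJ)/def2-SVP, in electronic energy in the gas phase, raises the barrier, counted from the separated molecules, by 7.1 kcal/mol.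

The medium is the remaining setting. For acetonitrile, going from the gas phase to a conductor-like polarizable continuum model of acetonitrile at B3LYP-D3(BJ)/def2-SVP, in electronic energy, raises the barrier, counted from the separated molecules, by 1.1 kcal/mol, and going from the gas phase to the SMD (solvation model based on density) continuum model of acetonitrile at B3LYP-D3(BJ)/def2-SVP, in electronic energy, moves the barrier, counted from the separated molecules, by 0.4 kcal/mol, which counts as about the same. For toluene, going from the gas phase to a conductor-like polarizable continuum model of toluene at B3LYP-D3(BJ)/def2-SVP, in electronic energy, moves the barrier, counted from the separated molecules, by 0.6 kcal/mol, which counts as about the same, and going from the gas phase to the SMD (solvation model based on density) continuum model of toluene at B3LYP-D3(BJ)/def2-SVP, in electronic energy, moves the barrier, counted from the separated molecules, by 0.3 kcal/mol, which counts as about the same.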